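`c1cc(c(F)cc1-c1cc(F)c(cc1)OC)C[N:8]1CC(C1)N=C=S.C=C[CH2:9][Br:3]`

Two bonds concern us, N8-C9 and C9-Br3, in the step we have on the board: `c1cc(c(F)cc1-c1cc(F)c(cc1)OC)C[N:8]1CC(C1)N=C=S.C=C[CH2:9][Br:3]>>C=C[CH2:9][N@+:8]1(Cc2ccc(-c3ccc(OC)c(F)c3)cc2F)C[C@@H](N=C=S)C1.[Br-:3]`. N8-C9 forms and C9-Br3 breaks; every other connection in the drawing stays as it is.

The change drawn is a substitution of halide by a tertiary amine.

Let us read what sits around the reacting atoms. N8 is the nitrogen of a four-membered ring, and it carries three carbons: the two ring methylenes and an outer methylene joined to an aromatic ring. That aromatic ring has a fluorine on the carbon next to the one bearing the methylene, and it is bonded to a second aromatic ring with a fluorine and a methoxy group. Across the four-membered ring from N8 stands the carbon with the isothiocyanate group. C9 is a methylene with Br3 on one side and the vinyl group on the other. In the product N8 carries four carbons and a formal positive charge, and Br3 stands alone as bromide.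

So we have some questions for the board. How far apart are N8 and C9 in the transition state, and how far apart are C9 and Br3? What angle do the three atoms make there? Which partner gives up electrons? How high is the barrier?

Our two reference lengths are C9-Br3 measuring 1.96 Å at the reactant end and N8-C9 measuring 1.51 Å at the end of the path. Between those two pictures stands the structure we care about, with N8-C9 at 1.97 Å and C9-Br3 at 2.58 Å at the saddle. At C9 the optimised structure has N8-C9-Br3 at 160° at the saddle point.

Next, how much bonding do those distances carry? For that question, GFN2-xTB yielded the Wiberg bond orders and the charges. We read a bond order of 0.35 for N8-C9 in the transition state and a bond order of 0.44 for C9-Br3.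

And the electrons? In this structure, the substrate has given up charge at the saddle point, and the allyl bromide has taken up charge at the saddle point.

That leaves the height.

Both geometries and energies stem from a neural network potential, OrbMol v2. Barriers start from the complex of the two partners, as gas-phase electronic energy, except where stated. The calculation arrives at a 29.3 kcal/mol barrier. The barrier comes from one initial conformer. The potential was trained to match ωB97M-V with def2-TZVPD.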